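At the transition state of the step below, which of the new carbon-carbon bonds is the shorter?

Take the drawing in front of you: `c1ccccc1-c1n[nH]c(=O)cc1/[CH:8]=[CH:5]/C(Oc1ccccc1)=O.[CH:7]1=[CH:9][CH:1]=[CH:2]C1>>c1ccccc1-c1c([C@@H:8]2[C@@H:2]3[CH:1]=[CH:9][C@H:7]([C@H:5]2C(=O)Oc2ccccc2)C3)cc([nH]n1)=O`.

In kind, the step is a Diels-Alder reaction.

Start with what you can read off the structures. In the substrate, C5 and C8 are the alkene carbons. C5 carries the ester group. C8 carries a six-membered ring with two adjacent nitrogens, a ring carbonyl and an N-H, and the ring carbon next to the point of attachment bears a phenyl group. In the cyclopentadiene, a methylene carbon joins C2 and C7, the outer carbons of the diene.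

What has to change? C8-C2 and C5-C7 form. C5-C8, C2-C1 and C9-C7 drop to single bonds, and C1-C9 turns into a double bond. So you have two questions to ask of the saddle point. Does the ester-bearing carbon or the ring-bearing carbon stand closer to its partner? And which molecule gives up electrons?

How high is the step?

The geometries and energies are those of OrbMol v2, a neural network potential. The potential imitates ωB97M-V with def2-TZVPD. A small network trained on similar steps at the potential's target DFT level corrected geometries and energies alike.

Take the distances now. C5-C7 in the transition state, 2.15 Å, is shorter than C8-C2, 2.26 Å. For scale, compare C8-C2 at 1.57 Å at the product end of the path and C5-C7 at 1.55 Å at the path's product end.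

How far have the bonds changed? Charges and Wiberg bond orders were computed with GFN2-xTB. The forming bonds show a bond order of 0.29 for C8-C2 in the transition state and a bond order of 0.34 for C5-C7. The alkene bond of the substrate has a bond order of 1.42 for C5-C8. Now look around the diene carbons, where you find a bond order of 1.46 for C2-C1, a bond order of 1.41 for C1-C9 and a bond order of 1.43 for C9-C7.

Which partner gives electrons? The cyclopentadiene has given up electron density at the saddle point, and the substrate has taken up electron density at the transition state.

For the energies, barriers count from the two partners' complex, as gas-phase electronic energy. The calculation shows an activation barrier of 17.6 kcal/mol. The start is one located arrangement of the partners, in one conformer, which need not be the lowest.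

And beyond the saddle point? There you find a -23.4 kcal/mol reaction energy between the path's two minima. The carbonyl group on the alkene lies away from the diene (exo), and the other approach is not told here.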